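Bonds to account for in `C[Si](C)(C)[C@:5]1(C)[CH:8]=[CH:9][O:2]1>>C[Si](C)(C)/[C:5](C)=[CH:8]\[CH:9]=[O:2]`: O2-C5 breaks, O2-C9 rises to a double bond, C8-C5 rises to a double bond, and C9-C8 drops to a single bond. As drawn, from left to right, this step is a four-electron ring opening of a 2H-oxete.

Start with the reactant, `C[C@@:5]1([Si](C)(C)C)[CH:8]=[CH:9][O:2]1`. It is a four-membered ring of O2, C5, C8 and C9, with the ring oxygen O2 joined to both C5 and C9 and a double bond between C8 and C9. All the substituents stand on C5: one methyl group and one trimethylsilyl group, the latter attached through silicon. C5 has four different neighbours (O2, C8, the methyl carbon and the silicon), so it is a stereocentre, and the drawing gives its configuration. C8 and C9 each carry one hydrogen. Neither has any other substituent.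

Now the product, `C/[C:5](=[CH:8]/[CH:9]=[O:2])[Si](C)(C)C`. This is an open chain, an unsaturated aldehyde: O2 is the carbonyl oxygen on C9, a single bond joins C9 to C8, and the double bond lies between C8 and C5. The methyl and trimethylsilyl groups are still on C5, which is now the alkene carbon at the end of the chain away from the aldehyde. As drawn, the trimethylsilyl group and C9 are on the same side of that double bond, with the methyl group on the opposite side. The stereocentre at C5 is gone, and a defined alkene geometry stands in its place. C8 keeps its hydrogen, and the hydrogen on C9 is now the aldehyde hydrogen.

Bookkeeping for my own later use: one molecule goes in, one comes out, same atoms. All four bonds of the ring are among the bonds that change: one of them breaks and three change order. The three that change order join the same atom pairs on both sides, and no group migrates. Neighbour counts: O2 goes from two neighbours to one, C5 from four to three, while C8 and C9 have three each on both sides. At C5, the methyl group, the silicon and C8 all stay attached.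

How far a bond has come means the share that it has made of its change in Wiberg bond order between the path's two ends; energies are electronic, at B3LYP-D3(BJ)/def2-SVP, in the gas phase, counted from the minimum at the reactant end of the path. This step's barrier is 20.1 kcal/mol and its reaction energy -28.3 kcal/mol. The saddle point has O2-C5 at 2.03 Å (bond order 0.47). The breaking bond has come 51% of its way at the saddle point; the 209 steps of its class computed alike show a median of 48%, eight of ten between 45% and 57%: this step lies inside that span. Of these steps the half with a reaction energy of -27.6 kcal/mol or under has its saddle points at a median of 48%, the other half at 50%: 2 points apart, the more downhill half the less far along, but step by step the tie is weak (a correlation of +0.23 between reaction energy and progress; under +0.50): in this class the two halves do not part clearly; this step is of the more downhill half. Three classes computed alike, in the order of their median reaction energies, each with that median and with the median of how far the bonds have come at its saddle points: an epoxidation of an alkene by a peracid (the Prilezhaev reaction), 120 steps: -52.6 kcal/mol, 28%; this step's class, 209 steps: -27.6 kcal/mol, 48%; a [1,7]-sigmatropic hydrogen shift, 67 steps: -3.7 kcal/mol, 49%. A next step of this step's class has 9 points to allow for around the class's median: eight of ten or more of its steps keep within that.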